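On seeing `c1ccsc1CN(C[C@H]1OCCC1)C(=O)c1nc[c:4]([O-:9])nc1.C[CH2:1][Br:8]>>C1CCO[C@@H]1CN(Cc1cccs1)C(=O)c1cn[c:4](cn1)[O:9][CH2:1]C.[Br-:8]`, the forecaster thought of an attack by the anionic oxygen O9 on C1 from the side opposite bromine. As drawn, the step is an SN2 attack on an alkyl halide by an aryloxide. On the substrate, O9 sits on ring carbon C4 of a pyrazine, and the ring carbon across from C4 carries the amide. In the bromoethane, C1 is the methylene carbon that holds Br8. The drawing has O9-C1 forming and C1-Br8 breaking, with bromide as the second product.

The forecaster reasoned that O9 would be a weak nucleophile for an oxyanion, because its charge should spread into the pyrazine ring and, it mistakenly thought, the two ring nitrogens should accept it well, though only the one next to C4 can take it by resonance. It thought the carboxamide group would draw away still more charge. The forecaster reasoned that the methyl group on C1 should add a penalty. It reasoned that the anion and the bromoethane should gain ion-dipole attraction, and that the large substrate should add to it. It thought that attraction would offset the climb to the saddle point. In the forecaster's view the barrier should stay positive because the nucleophile is so delocalized. The forecaster expected the reaction to release energy because a carbon-oxygen bond would form and bromide would be a very stable leaving anion. It reasoned that the stabilized nucleophile should reduce that drive. The forecaster expected C1-Br8 to be clearly stretched at the transition state, and it expected O9-C1 to be long beside the bond in the product ether.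

Now for the numbers. Energies and geometries stem from OrbMol v2, a neural network potential. Gas-phase electronic energy is meant, measured from the separate molecules, unless noted. For the height of this step, the calculation finds a barrier of 5.7 kcal/mol. The blind guess of 5.0 kcal/mol for the barrier ended up 0.7 kcal/mol too low. One starting conformer underlies the barrier.

Next, the geometry and bonding of the saddle point. Bond orders (Wiberg) and charges are those of GFN2-xTB. The optimised structure has O9-C1 with a bond order of 0.32 in the transition state and C1-Br8 with a bond order of 0.50. The bond from the attacking oxygen to its ring carbon shows C4-O9 with a bond order of 1.41. For the angle at the reacting carbon, the computation gives O9-C1-Br8 at 163° in the transition structure.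

For comparison, the two sides of the reaction have C1-Br8 at 1.98 Å at the reactant end and an O9-C1 distance of 1.47 Å at the end of the path. The breaking bond shows C1-Br8 at 2.49 Å at the transition state. The guess of 2.35 Å for C1-Br8 turned out 0.14 Å too short. The forming bond shows O9-C1 measuring 2.03 Å at the saddle. The guess of 2.00 Å for O9-C1 turned out 0.03 Å too short. The potential was fitted to ωB97M-V with def2-TZVPD.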